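Faced with `CC(=O)N[C:6](COC/[CH:4]=[CH:9]/[CH:1]=[CH2:7])=[CH2:8]>>CC(=O)N[C@:6]12COC[C@@H:4]1[CH:9]=[CH:1][CH2:7][CH2:8]2`, the forecaster thought at once of a diene and a second double bond held by a short ether tether. As drawn, from left to right, this step is an intramolecular Diels-Alder reaction.

The structures can be read directly. The diene runs through C4, C9, C1 and C7, with double bonds drawn between C4 and C9 and between C1 and C7. The other double bond joins C6 to the methylene carbon C8, and C6 also carries the acetamido nitrogen. Three atoms link C4 to C6: two methylene carbons with an oxygen between them. Two bonds form, C7-C8 and C4-C6. C1-C9 rises to a double bond, while C9-C4, C7-C1 and C8-C6 each drop to a single bond. The product holds a six-membered carbocycle fused to a five-membered ring that contains the oxygen. The two rings meet at the new bond between C4 and C6, and the transition state treated in this case is trans.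

The forecaster judged that neither partner was strongly activated. It reasoned that the diene carried only the tether and that the acetamido group made the other partner electron-rich. Little polar acceleration should then be available. The forecaster expected C6 to be hard to approach, since it would become a quaternary carbon bearing the acetamido nitrogen. A trans fusion should also force the short tether to span the forming ring in an unfavorable geometry. The forecaster concluded that both features would push the barrier up. For the forming bonds, the forecaster reasoned that the short tether would pull C4 and C6 toward each other. The substitution at C6 and the nucleophilic character of the terminal C8 should partly offset that pull. The forecaster concluded that C4-C6 would be slightly shorter than C7-C8. Given unactivated partners, the forecaster pictured a central transition state, about midway along the path.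

The saddle point of this step carries a single imaginary frequency of 449i cm-1, and the path has a single stage. Any height on this path needs a stated reference: unless something else is named, barriers are counted from the minimum at the reactant end of the path and given in electronic energy, in the gas phase, at ωB97M-V/def2-TZVP//B3LYP-D3(BJ)/def2-SVP. The step costs a barrier of 25.4 kcal/mol at ωB97M-V/def2-TZVP//B3LYP-D3(BJ)/def2-SVP in the gas phase, in electronic energy, above the minimum at the reactant end of the path. The blind forecast of 29.0 kcal/mol for the barrier in electronic energy above the minimum at the reactant end of the path at ωB97M-V/def2-TZVP//B3LYP-D3(BJ)/def2-SVP in the gas phase proved 3.6 kcal/mol too high. The step as a whole comes with a -34.4 kcal/mol reaction energy at ωB97M-V/def2-TZVP//B3LYP-D3(BJ)/def2-SVP in the gas phase, in electronic energy, between the minima at the two ends of the path.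

The geometry of the saddle point comes next, beginning at the bond between the two chain ends. The optimised structure has C7-C8 at 2.09 Å at the transition state. The forecast of 2.35 Å for C7-C8 proved 0.26 Å too long. At the future ring fusion, the structure shows C4-C6 at 2.38 Å. The forecast of 2.22 Å for C4-C6 proved 0.16 Å too short. C4-C6 at the transition state, 2.38 Å, is longer than C7-C8, 2.09 Å. The closed bicycle has C7-C8 at 1.54 Å at the product end of the path and C4-C6 at 1.54 Å.

For the bonding along the path, the charges are IAO charges and the bond orders are of Wiberg's kind, in the IAO basis, at B3LYP-D3(BJ)/def2-SVP. The two new bonds appear at the saddle point as C7-C8 with a bond order of 0.48 at the transition state and C4-C6 with a bond order of 0.26. Within the diene unit, the same structure has C1-C9 with a bond order of 1.40, C7-C1 with a bond order of 1.43 and C9-C4 with a bond order of 1.48. The remaining reacting bond stands as C8-C6 with a bond order of 1.40. The imaginary mode speaks to the two new bonds as well: C7-C8 makes up 71% of the stretching of the two forming bonds in the imaginary mode, and C4-C6 makes up 29% of the stretching of the two forming bonds in the imaginary mode. Measured against the whole path, C7-C8 has made 48% of its change in bond order at the transition state, and C4-C6 has made 27% of its change in bond order. On average the two forming bonds stand at 37% of their change in bond order. The blind forecast that the transition state would be central does not hold: this is an early transition state.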